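I start at the reactant end of the path, with the ring still closed. The reaction as drawn is `C[C:5]1=[C:6]([N+](=O)[O-])[C:9](=[O:2])[C:10](=[O:7])[N:3]1C>>C/[C:5]([C:6]([N+](=O)[O-])=[C:9]=[O:2])=[N:3]\C.[C-:10]#[O+:7]`. As drawn, from left to right, this step is a loss of carbon monoxide from a pyrrole-2,3-dione to an imidoylketene.

I read the reactant atom by atom. The ring has five members: N3, C5, C6, C9 and C10. N3 is bonded to C5 and C10. C10 is bonded to C9, C9 to C6, and C6 to C5. N3 carries a methyl group, and C5 carries another. C6 carries the nitro group. C9 is a carbonyl carbon with O2, and C10 is a carbonyl carbon with O7. The two carbonyl groups stand side by side in the ring. C6-C5 is the ring's one carbon-carbon double bond.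

Now the other side of the arrow. It holds two molecules. One is carbon monoxide, made of C10 and O7. The other is an open chain that keeps every remaining atom. For C10 to leave, two bonds break: N3-C10 and C10-C9. That opens the ring. N3 stays on C5, and C9 stays on C6. N3-C5 rises to a double bond. C6-C5 drops to a single bond. C9-C6 rises to a double bond, and C9 keeps O2, which makes the ketene unit. C10-O7 rises to a triple bond. The nitro group and the two methyl groups keep their places. That is my inventory of the drawn changes.

Now I need numbers along the path. Energies are given in electronic energy at B3LYP-D3(BJ)/def2-SVP in the gas phase, unless something else is named, and a barrier is counted from the minimum at the reactant end of the path. Also, the charges are IAO charges and the bond orders are of Wiberg's kind, in the IAO basis.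

I look at N3-C10 and C10-C9 on the climb. At 3% of the stretch of the path in which the bonds change the electronic energy at B3LYP-D3(BJ)/def2-SVP in the gas phase is 10.5 kcal/mol above the minimum at the reactant end of the path, with N3-C10 at 1.43 Å (bond order 1.03), C10-C9 at 1.71 Å (0.78).

Where does the transition state lie? The transition state comes at 63% of the stretch of the path in which the bonds change.

How high does it stand? The calculation finds a 48.1 kcal/mol barrier in electronic energy above the minimum at the reactant end of the path at B3LYP-D3(BJ)/def2-SVP in the gas phase. Beside it stands a 44.4 kcal/mol barrier in electronic energy above the minimum at the reactant end of the path at ωB97M-V/def2-TZVP//B3LYP-D3(BJ)/def2-SVP in the gas phase.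

How far have the bond changes come at the transition state? Judged by how far the bond changes have come at the transition state, 77% on average (under 40% early, over 60% late), the transition state is late; the per cent of the stretch says where it lies on the way, which is another measure. I note one thing about the shape of the path: along the path the bonds change in one stage.

I look at N3-C10 and C10-C9 again, now past the transition state. At 98% of the stretch of the path in which the bonds change the electronic energy at B3LYP-D3(BJ)/def2-SVP in the gas phase is 44.4 kcal/mol above the minimum at the reactant end of the path, with N3-C10 at 2.51 Å (bond order 0.10), C10-C9 at 2.79 Å (0.03). The point at 98% of that stretch is not the path's end: its energy stands 6.3 kcal/mol above the minimum at the product end of the path. For the whole step I have a 38.1 kcal/mol reaction energy in electronic energy between the minima at the two ends of the path at B3LYP-D3(BJ)/def2-SVP in the gas phase. This step's reaction energy is better taken from ωB97M-V/def2-TZVP, which on the same geometries gives +29.5 kcal/mol.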